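Five reacting atoms make up the ring in which the bonds change. I write the step down before anything else: `FC(F)(F)[C:1]#[N+:5][N-:3]c1ccccc1.Br[C:8]#[CH:7]>>FC(F)(F)[c:1]1[n:5][n:3](-c2ccccc2)[c:8](Br)[cH:7]1`. The ring runs C1, N5, N3, C8, C7 and back to C1. The step drawn here, read from left to right, is a 1,3-dipolar cycloaddition of a nitrile imine to an alkyne.

I read the structures now. C1 carries the trifluoromethyl group. N3 carries the phenyl ring, and C8 carries the bromine. N5 has the formal positive charge and N3 the formal negative one. Two bonds form: C1-C7 and N3-C8. The product has a five-membered ring with two adjacent nitrogens.

That settles the bonds. Now the height. I have one saddle point in front of me, and it can be quoted as several numbers. Which kind of energy do I quote? From which starting point do I count?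

I fix the convention first. Unless something else is named, barriers are counted from the separated molecules and given in electronic energy, in the gas phase, at ωB97M-V/def2-TZVP//B3LYP-D3(BJ)/def2-SVP. My reference number is a barrier that comes to 8.0 kcal/mol in electronic energy above the separated molecules at ωB97M-V/def2-TZVP//B3LYP-D3(BJ)/def2-SVP in the gas phase.

Now I walk through the kinds of energy, one at a time. Next on my list stands a barrier that comes to 8.1 kcal/mol in electronic energy with zero-point energy above the separated molecules at ωB97M-V/def2-TZVP//B3LYP-D3(BJ)/def2-SVP in the gas phase. I move on and note a barrier that comes to 7.9 kcal/mol in enthalpy above the separated molecules at ωB97M-V/def2-TZVP//B3LYP-D3(BJ)/def2-SVP in the gas phase.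

The free energy of activation is the difference in free energy between the saddle point and the starting state. My first value of this kind is a barrier that comes to 18.7 kcal/mol in free energy (harmonic, 1 atm) above the separated molecules at ωB97M-V/def2-TZVP//B3LYP-D3(BJ)/def2-SVP in the gas phase. The low modes get their own treatment now, and the calculation gives a barrier that comes to 19.7 kcal/mol in free energy (low modes after Grimme, 1 atm) above the separated molecules at ωB97M-V/def2-TZVP//B3LYP-D3(BJ)/def2-SVP in the gas phase.

I change the standard state next. For the harmonic treatment I write down a barrier that comes to 16.8 kcal/mol in free energy (harmonic, 1 M) above the separated molecules at ωB97M-V/def2-TZVP//B3LYP-D3(BJ)/def2-SVP in the gas phase. For the low-mode treatment I write down a barrier that comes to 17.8 kcal/mol in free energy (low modes after Grimme, 1 M) above the separated molecules at ωB97M-V/def2-TZVP//B3LYP-D3(BJ)/def2-SVP in the gas phase.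

One question remains: where does the count begin? My next entry is a barrier that comes to 12.2 kcal/mol in electronic energy above the complex of the two partners at ωB97M-V/def2-TZVP//B3LYP-D3(BJ)/def2-SVP in the gas phase. Its free-energy partner is a barrier that comes to 13.2 kcal/mol in free energy (low modes after Grimme, 1 atm) above the complex of the two partners at ωB97M-V/def2-TZVP//B3LYP-D3(BJ)/def2-SVP in the gas phase. I still want the distance between the two zeros. Here counted from the complex of the two partners the barrier in electronic energy at B3LYP-D3(BJ)/def2-SVP in the gas phase is 5.4 kcal/mol higher than counted from the separated molecules. The depth of the complex is no sharp number here: in a double-zeta basis close partners borrow each other's basis functions, and that lowers both the complex and the transition state by a few kcal/mol against the separated molecules.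

Now I follow the step to its end. The path has a reaction energy of -113.4 kcal/mol in electronic energy between the minima at the two ends of the path at ωB97M-V/def2-TZVP//B3LYP-D3(BJ)/def2-SVP in the gas phase. The step shows a reaction energy of -108.8 kcal/mol in electronic energy between the minima at the two ends of the path at B3LYP-D3(BJ)/def2-SVP in the gas phase.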